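In which ring of atoms do the bonds of this step change? The reaction as drawn is `C/[C:1](c1c(F)c(F)c(F)c(F)c1F)=[S+:5]\[O-:9].C[C:7]#[C:8]Br>>C[C@@:1]1(c2c(F)c(F)c(F)c(F)c2F)[S:5][O:9][C:7](C)=[C:8]1Br`.

The step drawn here, read from left to right, is a 1,3-dipolar cycloaddition of a sulfine (a thiocarbonyl oxide) to an alkyne.

At the saddle point the reacting atoms C1, S5, O9, C7 and C8 form a ring of five atoms. Three of these atoms come from the sulfine and two from the alkyne.

What is each molecule? The sulfine `C/[C:1](=[S+:5]\[O-:9])c1c(F)c(F)c(F)c(F)c1F` contains the chain C1, S5, O9. C1 is double-bonded to S5, and S5 carries a single bond to O9. As drawn, S5 bears a formal positive charge and O9 a formal negative charge. The alkyne `C[C:7]#[C:8]Br` has a triple bond between C7 and C8.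

What sits at the reacting atoms? C1 bears a methyl group and a pentafluorophenyl group, a benzene ring with fluorine on each of its five free positions. C7 bears a methyl group and C8 a bromine atom. S5 and O9 carry no further substituent.

Which bonds change? Two bonds form. C1-C8 joins the carbon end of the sulfine to the alkyne carbon with the bromine, and O9-C7 joins the oxygen end to the alkyne carbon with the methyl group. C1-S5 drops to a single bond. C8-C7 drops to a double bond.

What is new in the product? The product `C[C:7]1=[C:8](Br)[C@:1](C)(c2c(F)c(F)c(F)c(F)c2F)[S:5][O:9]1` has a new ring of five atoms, closed by these two bonds and free of formal charges. C1 now bears four different groups and is a stereocentre, drawn in one configuration.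

In this class two molecules meet at the saddle point; level, geometries and harmonic frequencies: B3LYP-D3(BJ)/def2-SVP, gas phase; both barriers count from the separated molecules. The energy that vibrations keep at absolute zero, the zero-point energy, differs between starting point and saddle point: that difference is added. This reaction's barrier: 11.8 kcal/mol in electronic energy, 12.8 kcal/mol with zero-point energy; the correction is +1.0 kcal/mol. 615 reactions of the class are counted: their median correction is +1.0 kcal/mol, and four of five run from +0.7 kcal/mol to +1.3 kcal/mol. For a further reaction of the class: its electronic barrier plus 1.0 kcal/mol, margin 0.3 kcal/mol: enough in at least four of five counted reactions. 11.8 kcal/mol plus 1.0 kcal/mol makes 12.8 kcal/mol; computed: 12.8 kcal/mol; the gap, 0.0 kcal/mol, lies inside the margin. The def2-SVP basis is too small for the bonds of oxidised sulfur. With the geometries unchanged, a better level, ωB97M-V/def2-TZVP, gives this step an electronic barrier of 21.8 kcal/mol.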